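Let us begin with what the board shows: `C[C:7]1=[N+:9]([O-:8])CCC1.C[C:6]#[C:4]c1ccoc1>>C[C@:7]12CCC[N:9]1[O:8][C:6](C)=[C:4]2c1ccoc1`. The nitrone `C[C:7]1=[N+:9]([O-:8])CCC1` has a ring of five atoms that holds C7 and N9, with a methyl group on C7 and the oxygen O8 on N9. The alkyne `C[C:6]#[C:4]c1ccoc1` has a methyl group on C6 and the 3-furyl group on C4. In the second member, `C[C:6]#[C:4]c1ncco1`, the oxazol-2-yl group stands on C4, and the methyl group on C6 stays. Everything else on the board is the same in both. The 3-furyl ring is joined through a carbon one atom removed from its oxygen, and the oxazol-2-yl ring through the carbon between its nitrogen and its oxygen. Two bonds form, C7-C4 and O8-C6, and C7-N9 drops to a single bond. The drawn product `C[C:6]1=[C:4](c2ccoc2)[C@@:7]2(C)CCC[N:9]2[O:8]1` has a new ring of five atoms with a double bond between C4 and C6. So the group we vary sits directly on an atom that takes part in a new bond.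

The forecaster reasoned that the main flow of electrons would run from a filled orbital of the nitrone into the empty orbital of the alkyne. It reasoned that the 3-furyl group would donate into the triple bond and would make that alkyne a poorer partner. The forecaster expected the oxazol-2-yl group to withdraw electrons and to lower the empty orbital of its alkyne. The forecaster expected the oxazol-2-yl member to have the lower barrier, and it judged that the gap would be moderate.

Energies are given in electronic energy at ωB97M-V/def2-TZVP//B3LYP-D3(BJ)/def2-SVP in the gas phase and a barrier is counted from the complex of the two partners, unless something else is named. The blind forecast that the oxazol-2-yl member would have the lower barrier holds: the barrier in electronic energy above the complex of the two partners at ωB97M-V/def2-TZVP//B3LYP-D3(BJ)/def2-SVP in the gas phase for the 3-furyl member, 22.1 kcal/mol, is higher than that for the oxazol-2-yl member, 17.9 kcal/mol. The barrier in electronic energy above the complex of the two partners at ωB97M-V/def2-TZVP//B3LYP-D3(BJ)/def2-SVP in the gas phase of the oxazol-2-yl member lies 4.2 kcal/mol below that of the 3-furyl member. The blind forecast of 2.5 kcal/mol for the gap by which the oxazol-2-yl member would lie below the other, both barriers taken in electronic energy above the complex of the two partners at ωB97M-V/def2-TZVP//B3LYP-D3(BJ)/def2-SVP in the gas phase, came out 1.7 kcal/mol too small, which counts as a hit.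

Now we look at each member's transition state. The group we changed stands on C4. The bond to ask about now is C7-C4. Our two saddle points have C7-C4 at 2.26 Å at the transition state of the 3-furyl member and C7-C4 at 2.29 Å at the transition state of the oxazol-2-yl member. For the next question, the bond orders are of Wiberg's kind, in the IAO basis, at B3LYP-D3(BJ)/def2-SVP. Turning to O8-C6, the two members are about the same in the O8-C6 distance, the share of its change in bond order that C7-C4 has made and the share of its change in bond order that O8-C6 has made, all at the transition state. At the transition state of the 3-furyl member, O8-C6 and C7-C4 are about equally far along, and O8-C6 and C7-C4 are about equally far along at the transition state of the oxazol-2-yl member. The transition state is early in both members.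

Now the end of the path. The reaction energy in electronic energy between the minima at the two ends of the path at ωB97M-V/def2-TZVP//B3LYP-D3(BJ)/def2-SVP in the gas phase for the 3-furyl member, -38.7 kcal/mol, is higher than that for the oxazol-2-yl member, -44.4 kcal/mol.

Last, we return to the barriers with the method that gave the geometries. The 3-furyl member has a barrier for the 3-furyl member of 20.2 kcal/mol in electronic energy above the complex of the two partners at B3LYP-D3(BJ)/def2-SVP in the gas phase. The oxazol-2-yl member has a barrier for the oxazol-2-yl member of 16.4 kcal/mol in electronic energy above the complex of the two partners at B3LYP-D3(BJ)/def2-SVP in the gas phase.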